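What did the forecaster have in front of it? It had the two drawn reactants, the drawn product, the list of bonds that change, and the method to be used. It had no energy, no distance and no bond order from any optimised geometry.

What do the drawings themselves say? Partner A is `[CH:3]#[N+:6][NH-:8]`, which bears C3, N6 and N8, and partner B is `C[C:1]#[C:7]c1ccccc1`, which bears C1 and C7. The chain of partner A runs from a terminal carbon through a central nitrogen with a formal positive charge to a terminal nitrogen with a formal negative charge. In partner B the triple bond carries a methyl group on C1 and a phenyl group on C7. The product `C[c:1]1[nH:8][n:6][cH:3][c:7]1-c1ccccc1` is a ring of five atoms with two neighbouring nitrogens. To reach it, C3-C7 forms and N8-C1 forms. The whole change, with labels, is `[CH:3]#[N+:6][NH-:8].C[C:1]#[C:7]c1ccccc1>>C[c:1]1[nH:8][n:6][cH:3][c:7]1-c1ccccc1`.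

How did the reasoning toward a barrier go? The forecaster reasoned that an internal alkyne joined to a phenyl group should react less readily than a bare or terminal one. It thought that placing the phenyl group next to the carbon end of partner A was not the arrangement the substituents would most favour electronically. The barrier was therefore expected to lie somewhat above the values the forecaster associated with small alkynes.

Where along the path would the saddle point lie? The forecaster argued that closing such a ring from a triple bond and a charged chain should release a great deal of energy. An early transition state with long forming bonds was what it expected on that ground.

And the two distances? The forecaster judged the carbon end of partner A to be the more nucleophilic and more reactive terminus. It thought the phenyl group on C7 could take up some developing charge. It reasoned that the methyl group on C1 would get in the way of N8 and would add electron density at that carbon. The distance from C3 to C7 was thus expected to be the shorter of the two, and the distance from N8 to C1 was expected to be markedly longer.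

Now to the optimised saddle point, whose reacting atoms form a ring of five. The carbon-carbon contact is taken up at once: the geometry has C3-C7 at 2.30 Å at the transition state. On this distance, the forecast of 2.20 Å for C3-C7 was 0.10 Å too short, which counts as a hit.

The other contact joins nitrogen to the methyl-bearing carbon. Here the structure shows N8-C1 at 2.43 Å. The forecast of 2.42 Å for N8-C1 was 0.01 Å too short, which counts as a hit.

How much bonding goes with these distances? A convention is needed for that: by bond order is meant the Wiberg bond order in the IAO basis, by charge the IAO charge, at B3LYP-D3(BJ)/def2-SVP. By that count, the bond order of C3-C7 at the transition state, 0.23, and that of N8-C1, 0.19, are about the same. Expressed as progress, on average the two forming bonds stand at 16% of their change in bond order at the transition state. Between the two molecules, partner A has given up 0.03 e of charge at the transition state. As for the place of the saddle point on the path, the blind forecast that the transition state would be early holds: this is an early transition state.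

What does it cost to get there? The convention for the energies comes in at this point: the level is ωB97M-V/def2-TZVP//B3LYP-D3(BJ)/def2-SVP in the gas phase and the energies are given in electronic energy, unless something else is named; a barrier is counted from the separated molecules. The end of the path is described by a -108.8 kcal/mol reaction energy in electronic energy between the separate, relaxed molecules of the two sides at ωB97M-V/def2-TZVP//B3LYP-D3(BJ)/def2-SVP in the gas phase. The climb can be split into parts at the level of the geometry: the 11.3 kcal/mol of electronic energy to distort partner A, the 8.3 kcal/mol of electronic energy to distort partner B and the electronic interaction energy of -11.0 kcal/mol between them add up to the barrier of 8.6 kcal/mol in electronic energy above the separated molecules at B3LYP-D3(BJ)/def2-SVP in the gas phase. With the refined energies on the same geometry the calculation arrives at an 11.2 kcal/mol barrier in electronic energy above the separated molecules at ωB97M-V/def2-TZVP//B3LYP-D3(BJ)/def2-SVP in the gas phase. For the height of the climb, the blind forecast of 17.0 kcal/mol for the barrier in electronic energy above the separated molecules at ωB97M-V/def2-TZVP//B3LYP-D3(BJ)/def2-SVP in the gas phase was 5.8 kcal/mol too high.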